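A methoxy group, a vinyl group and a fluorovinyl group sit on one carbon, the carbon drawn with the positive charge: `CO[C+]([CH:6]=[CH2:3])/[CH:2]=[CH:5]/F>>COC1=[CH:2][C@H:5](F)[CH2:3][CH+:6]1`. As drawn, from left to right, this step is a 4 pi electrocyclic ring closure of a pentadienyl cation.

What sits at the two carbons that will meet? C3 is the end of the vinyl group, a methylene end with two hydrogens and no substituent. C5 is the end of the fluorovinyl group and bears one hydrogen and the fluorine. Across the double bond C2-C5, the fluorine stands trans to the charged carbon, as drawn.

What sits next to them? C6 and C2 each carry one hydrogen, and each is joined directly to the charged carbon. Read from end to end, the cation holds a chain of five carbons: C3, C6, the charged carbon, C2, C5. The methoxy group stands on the middle carbon of that chain.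

Which bonds change? C3-C5 forms, a new carbon-carbon single bond between the two ends of the chain. C3-C6 drops to a single bond, and C2-C5 drops to a single bond.

What is new in the product? A five-membered ring closes, made of all five carbons of the chain. C5 is now a stereocentre with its hydrogen and its fluorine, drawn as one configuration, and C3 is a ring methylene. A double bond joins C2 to the methoxy-bearing carbon, and the positive charge stands on C6, which carries one hydrogen.

Barriers from the reactant at its lowest located minimum, in electronic energy, in the gas phase, on geometries optimised at B3LYP-D3(BJ)/def2-SVP. This step's barrier reads 23.2 kcal/mol at B3LYP-D3(BJ)/def2-SVP and 22.4 kcal/mol at B3LYP-D3(BJ)/def2-TZVP, a move by -0.8 kcal/mol. The class's own record, 188 steps computed alike: a median move of 0.0 kcal/mol, eight of ten from -0.8 kcal/mol to +0.4 kcal/mol: this step lies at the lower edge of that span. The class's median move, 0.0 kcal/mol, is small: what counts on a next step of this class computed alike is the allowance: the barrier at B3LYP-D3(BJ)/def2-SVP with the median added came within 0.8 kcal/mol of the barrier at B3LYP-D3(BJ)/def2-TZVP in eight of ten or more of these steps. For this step the sum is 23.2 kcal/mol and the barrier at B3LYP-D3(BJ)/def2-TZVP 22.4 kcal/mol: 0.8 kcal/mol apart, within the allowance; with nothing added the two barriers lie 0.8 kcal/mol apart; this step is one of the 188 steps counted.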